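`C/[N+:4]([CH2-:9])=[CH:3]\[C:5](C)=O.CC[C:1]#[C:7]C>>CC[C:1]1=[C:7](C)[CH2:9][N:4](C)[C@@H:3]1[C:5](C)=O`

`C/[N+:4]([CH2-:9])=[CH:3]\[C:5](C)=O.CO[C:1]#[C:7]C>>CO[C:1]1=[C:7](C)[CH2:9][N:4](C)[C@H:3]1[C:5](C)=O`

As drawn, from left to right, either reaction is a 1,3-dipolar cycloaddition of an azomethine ylide to an alkyne.

The single change between the two structures lies in the alkyne: C1 bears an ethyl group in the ethyl member and a methoxy group in the methoxy member. The varied group thus sits directly on a reacting atom, one that gains a bond, and it is attached through carbon in the ethyl member and through oxygen in the methoxy member. The other alkyne carbon, C7, bears a methyl group in both. The azomethine ylide is the same in both members. Its nitrogen N4 has a formal positive charge, a methyl group and a double bond to C3, and it is also bonded to C9, a methylene end with a formal negative charge. C3 bears one hydrogen and an acetyl group, attached through its carbonyl carbon C5. In both reactions two bonds form, C3-C1 and C9-C7, and no bond is drawn as breaking. C1-C7, a triple bond in the alkyne, is a double bond in the product, and the link between N4 and C3 is drawn single there. Each product is a dihydropyrrole, a five-membered ring of C1, C7, C9, N4 and C3.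

The barriers are given at B3LYP-D3(BJ)/def2-SVP, in the gas phase, all of them; for either member a barrier is the height above the separated molecules; each structure is optimised at B3LYP-D3(BJ)/def2-SVP, and the harmonic frequencies are computed on it at the same level; which barrier is the lower is said only for gaps over 1.0 kcal/mol; for the free energies every molecule counts as an ideal gas at 1 atm and 298.15 K; at the saddle point the two molecules move as one: of two molecules' translation and rotation only one molecule's is left, and the free energy counts that loss where the electronic energy does not.

The ethyl member's barrier stands at 4.3 kcal/mol and the methoxy member's at 2.6 kcal/mol in electronic energy; the methoxy member's is the lower by 1.7 kcal/mol.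

In free energy the barrier is 19.9 kcal/mol for the ethyl member and 17.2 kcal/mol for the methoxy member; the methoxy member's is the lower by 2.7 kcal/mol.

The change from electronic energy to free energy moves the ethyl member's barrier by +15.6 kcal/mol and the methoxy member's by +14.6 kcal/mol; with its sign, as the methoxy member's barrier less the ethyl member's, the gap reads -1.7 kcal/mol and then -2.7 kcal/mol: a move of 1.0 kcal/mol.

Over 32 counted pairs, made of 41 reactions of this class, by size, the median move is 13.5 kcal/mol for a barrier and 0.5 kcal/mol for a gap, and eight gaps of ten move by 1.2 kcal/mol or less; where the gap is called in electronic energy, in 16 pairs, the order holds in free energy in 14, turns in none and is too close to call in 2; the class's count takes in this pair too.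

As for a further pair of this class, the gap in electronic energy stands for the gap in free energy, give or take 1.2 kcal/mol in eight cases of ten; the barriers themselves move at least twice as far: 13.5 kcal/mol in the median against 0.5 kcal/mol; these numbers are on the change of the kind of energy alone, not on how true the harmonic treatment is.

This pair's own move of the gap, 1.0 kcal/mol, lies within the 1.2 kcal/mol that covers eight cases of ten; the methoxy member has the lower barrier in electronic energy and in free energy alike: the order holds.

How often such an estimate holds was counted on some computed cases of the class; for further cases it may hold less often.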